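`CC[C:4]#[N+:6][N-:9]c1ccccc1.C[C:3]#[CH:8]>>CC[c:4]1[n:6][n:9](-c2ccccc2)[c:3](C)[cH:8]1`

`CC[C:4]#[N+:6][N-:9]c1ccccc1.CS[C:3]#[CH:8]>>CC[c:4]1[n:6][n:9](-c2ccccc2)[c:3](SC)[cH:8]1`

The two reactions shown share their class: either one, taken from left to right as drawn, is a 1,3-dipolar cycloaddition of a nitrile imine to an alkyne.

The methyl member and the methylthio member share one left-hand partner, the nitrile imine: a chain of C4, N6 and N9 with an ethyl group on C4 and a phenyl group on N9. C4 and N6 are joined by a triple bond, N6 carries the plus charge and N9 the minus charge. The other partner on the left is in each case a terminal alkyne, with C3 triply bonded to C8 and a hydrogen on C8.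

On the right of each reaction stands one neutral molecule, a five-membered ring with two neighbouring nitrogens. It has two bonds that the left-hand side lacks: C4-C8 forms and N9-C3 forms, and the ring of C4, N6, N9, C3 and C8 closes. Every pair of atoms bonded on the left is still bonded on the right, but the triple bonds C4-N6 and C8-C3 are gone, and both pairs are now joined by ring bonds.

The one group that is changed is the substituent on C3: a methyl group in the methyl member, a methylthio group, attached through its sulfur, in the methylthio member. On both sides it sits directly on an atom whose bonds change: on the left on the alkyne carbon C3, on the right on the ring carbon C3, between N9 and C8.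

Neither the kind of energy nor the medium changes: each number is an electronic reaction energy in the gas phase; reaction energies are ranked with their signs, the more negative being the lower, and not ranked at 1.0 kcal/mol or less apart; structures are not part of the comparison: reactants and products are those optimised at B3LYP-D3(BJ)/def2-SVP for both levels; either member's reaction energy is a difference between the separate, relaxed molecules of the two sides: right-hand side less left-hand side. At B3LYP-D3(BJ)/def2-SVP the methyl member shows a reaction energy of -104.1 kcal/mol, the methylthio member one of -105.2 kcal/mol, so that the methylthio member lies 1.1 kcal/mol lower. At ωB97M-V/def2-TZVP the reaction energy of the methyl member is -106.8 kcal/mol and that of the methylthio member -107.1 kcal/mol, 0.3 kcal/mol from each other: no lower member is named. Run the methylthio member's reaction forwards and the methyl member's backwards, on paper: the energy of that exchange is the methylthio member's reaction energy less the methyl member's. Between B3LYP-D3(BJ)/def2-SVP and ωB97M-V/def2-TZVP the shifts in reaction energy are -2.7 kcal/mol for the methyl member, -1.9 kcal/mol for the methylthio member; the difference was -1.1 kcal/mol and becomes -0.3 kcal/mol: a change of 0.8 kcal/mol. For 190 counted pairs from 199 reactions of the class, one reaction energy shifts by 2.0 kcal/mol and a pair's difference by 0.4 kcal/mol (median sizes); in eight pairs out of ten the difference changes by 1.1 kcal/mol at most; 136 pairs can be ranked at B3LYP-D3(BJ)/def2-SVP, and at ωB97M-V/def2-TZVP the ranking is unchanged in 126, reversed in none and lost, as too close, in 10; the pairs counted for the class include this pair. On a further pair from this class, estimate the difference at ωB97M-V/def2-TZVP by the one at B3LYP-D3(BJ)/def2-SVP; eight times out of ten the two lie within 1.1 kcal/mol; the ranking is kept in 126 of 136 ranked pairs; single reaction energies are shifted at least twice as much, 2.0 kcal/mol against 0.4 kcal/mol in the median; the 1.1 kcal/mol reflects how the differences scatter, not how accurate either level is. Carried over unchanged, this pair's difference would be off by 0.8 kcal/mol, within the 1.1 kcal/mol allowed; the methylthio member lies lower at B3LYP-D3(BJ)/def2-SVP, while at ωB97M-V/def2-TZVP no lower member can be named.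

How often such an estimate holds was counted on some computed cases of the class; for further cases it may hold less often.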